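On seeing `Br[C:3]1=[CH:10]CCC1.CC(C)[C:8](=[O:9])[O:5][OH:1]>>Br[C@:3]12CCC[C@H:10]1[O:1]2.CC(C)[C:8]([OH:9])=[O:5]`, the forecaster thought of the bromine on C3 straight away. The step drawn here, read from left to right, is an epoxidation of an alkene by a peracid (the Prilezhaev reaction). Here partner A is `Br[C:3]1=[CH:10]CCC1`, which bears C3 and C10, and partner B is `CC(C)[C:8](=[O:9])[O:5][OH:1]`, which bears O1, O5, H1, C8 and O9.

Take the drawing slowly, since it is all that anyone has at this stage. Partner A is a five-membered ring. The bromine stands on C3, and C10 is the other carbon of the double bond. In partner B, C8 carries the isopropyl group, O9 is the carbonyl oxygen, O5 links C8 to O1, and H1 sits on O1. Across the arrow, C3-O1 and C10-O1 form and close a three-membered ring, H1-O9 forms, and O1-H1 and O1-O5 break. The C3-C10 bond drops to a single bond. In the other molecule, C8-O9 drops to a single bond while O5-C8 rises to a double bond. Any talk of how far a bond has travelled needs a yardstick, and it is this: by bond order is meant the Wiberg bond order in the IAO basis, by charge the IAO charge, at B3LYP-D3(BJ)/def2-SVP.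

What has to be known, then? There are three things: the height of the climb, the lengths of the changing bonds at the top, and the place of the top along the path.

The forecaster reasoned that the bromine should draw electron density out of the double bond and make the alkene a poorer nucleophile. It thought that the isopropyl group on C8 would have only a mild effect on the peroxide. The forecaster expected a barrier somewhat above that of a plain alkene with the same substitution. For the lengths, the forecaster reasoned that O1 would sit closer to C10, since C3 should stabilise a small positive charge better and could stay further away. It expected O1-O5 to be stretched moderately beyond its normal length. The forecaster concluded that bond formation would be incomplete and O1-O5 only partly broken, and that the transition state would be central.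

Now to the first question, the height of the climb. The setting, unless another is named: free energy (low modes after Grimme, 1 atm), ωB97M-V/def2-TZVP//B3LYP-D3(BJ)/def2-SVP, the gas phase, with a barrier measured from the complex of the two partners. What must each partner pay to reach the top? Partner A needs 2.7 kcal/mol of electronic energy to distort partner A into its transition-state shape at B3LYP-D3(BJ)/def2-SVP in the gas phase. Partner B needs 27.3 kcal/mol of electronic energy to distort partner B into its transition-state shape at B3LYP-D3(BJ)/def2-SVP in the gas phase. What comes back once the two distorted molecules meet? Against those costs stands an electronic interaction energy of -19.3 kcal/mol between the two distorted partners at the transition state at B3LYP-D3(BJ)/def2-SVP in the gas phase. The 2.7 kcal/mol of electronic energy to distort partner A, the 27.3 kcal/mol of electronic energy to distort partner B and the electronic interaction energy of -19.3 kcal/mol between them add up to the barrier of 10.7 kcal/mol in electronic energy above the separated molecules at B3LYP-D3(BJ)/def2-SVP in the gas phase. The last height to ask for is a barrier that comes to 29.5 kcal/mol above the complex of the two partners, in free energy (low modes after Grimme, 1 atm) at ωB97M-V/def2-TZVP//B3LYP-D3(BJ)/def2-SVP in the gas phase. The blind forecast of 17.0 kcal/mol for the barrier in free energy (low modes after Grimme, 1 atm) above the complex of the two partners at ωB97M-V/def2-TZVP//B3LYP-D3(BJ)/def2-SVP in the gas phase came out 12.5 kcal/mol too low. And where does the path end? The far end comes with a reaction energy of -53.4 kcal/mol between the minima at the two ends of the path, in free energy (low modes after Grimme, 1 atm) at ωB97M-V/def2-TZVP//B3LYP-D3(BJ)/def2-SVP in the gas phase.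

Which pair of frontier orbitals lies closer is worth asking next. The gap from the HOMO of partner B to the LUMO of partner A at B3LYP-D3(BJ)/def2-SVP, 7.8 eV, is larger than the gap from the HOMO of partner A to the LUMO of partner B at B3LYP-D3(BJ)/def2-SVP, 6.2 eV. How much charge has passed between the two molecules at the top? Partner A has given up 0.35 e of charge at the transition state, and partner B has taken up 0.35 e of charge at the transition state.

The second question concerns the lengths, and the peroxide link comes up for inspection now. The optimised structures have O1-O5 at 1.43 Å at the reactant end of the path, then O1-O5 at 1.86 Å at the transition state. The forecast of 1.87 Å for O1-O5 came out 0.01 Å too long, which counts as a hit. The oxygen's link to the ring comes next, with C10-O1 at 1.46 Å at the product end of the path, and C10-O1 at 1.92 Å at the transition state. The forecast of 2.02 Å for C10-O1 came out 0.10 Å too long, which counts as a hit. What of the other ring carbon? C3-O1 at the transition state, 2.33 Å, is longer than C10-O1, 1.92 Å. And the moving hydrogen? H1-O9 at the transition state, 1.66 Å, is longer than O1-H1, 1.00 Å.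

Lengths alone leave the third question open, so the bond orders have to speak. The bond order of O1-O5 at the transition state, 0.48, is smaller than that of O1-H1, 0.73. The bonds that only change their order stand at a C3-C10 bond order of 1.45 at the transition state, beside an O5-C8 bond order of 1.34 and a C8-O9 bond order of 1.56. How far has each forming or breaking bond come? O1-O5 has covered 50% of the way to its product bond order, and C10-O1 has covered 43% of the way to its product bond order. C3-O1 has covered 20% of the way to its product bond order. H1-O9 has covered 11% of the way to its product bond order, and O1-H1 has covered 7% of the way to its product bond order. On average the several forming and breaking bonds stand at 26% of their change in bond order, and the structure has a synchronicity of 0.62 at the transition state. In what sequence do the bonds move? Along the path C10-O1 changes before C3-O1, and along the path H1-O9 and O1-H1 change together. The path runs in one stage. The blind forecast that the transition state would be central does not hold: this is an early transition state.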